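The question is which way round `C[N-:8][N+:5]#[C:2]C(F)(F)F` adds across the double bond of `CC(=O)O[C:3]1=[CH:9]CCC1`, and how the two transition states compare.

In the first molecule the trifluoromethyl group sits on C2 and the methyl group sits on N8, with N5 between these two atoms. In the second molecule the acetoxy group sits on C3, and C9 carries one hydrogen. C3 and C9 are joined by the double bond of a five-membered ring of carbon atoms.

Two orientations are open. On the acetoxy-bearing carbon at nitrogen path, C2-C9 and N8-C3 form, giving `CC(=O)O[C@@:3]12CCC[C@@H:9]1[C:2](C(F)(F)F)=[N:5][N:8]2C`. On the acetoxy-bearing carbon at carbon path, C2-C3 and N8-C9 form, giving `CC(=O)O[C@:3]12CCC[C@H:9]1[N:8](C)[N:5]=[C:2]2C(F)(F)F`. Each path makes two new bonds, and in each the C3-C9 double bond drops to a single bond and the C2-N5 triple bond drops to a double bond. In both transition states the reacting atoms form a ring of five atoms.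

The forecaster reasoned that the trifluoromethyl group should make C2 the electron-poor end of the dipole and that N8 should be the nucleophilic end. The forecaster reasoned that the ester oxygen should load electron density onto C9 and leave C3 relatively electron-poor. The forecaster judged that C2 with C9 and N8 with C3 would be the matched pairing, and that C2 with C3 would be a mismatch of polarity. The forecaster expected that the acetoxy-bearing carbon at nitrogen path would have the lower barrier.

What follows is electronic energy at ωB97M-V/def2-TZVP on geometries from B3LYP-D3(BJ)/def2-SVP in the gas phase wherever nothing else is named, with each barrier counted from the separated molecules. The blind forecast that the acetoxy-bearing carbon at nitrogen path would have the lower barrier does not hold: the barrier in electronic energy above the separated molecules at ωB97M-V/def2-TZVP//B3LYP-D3(BJ)/def2-SVP in the gas phase on the acetoxy-bearing carbon at nitrogen path, 5.2 kcal/mol, and that on the acetoxy-bearing carbon at carbon path, 4.6 kcal/mol, are about the same.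

Now each path at its transition state. Bond orders are Wiberg bond orders in the IAO basis, at B3LYP-D3(BJ)/def2-SVP. On the acetoxy-bearing carbon at nitrogen path the two new bonds are C2-C9 and N8-C3. C2-C9 has covered 24% of the way to its product bond order at the transition state of the acetoxy-bearing carbon at nitrogen path, and N8-C3 has covered 16% of the way to its product bond order. On average the two forming bonds stand at 20% of their change in bond order. This saddle point has a synchronicity of 0.82 at the transition state of the acetoxy-bearing carbon at nitrogen path.

On the acetoxy-bearing carbon at carbon path the two new bonds are C2-C3 and N8-C9. C2-C3 has covered 23% of the way to its product bond order at the transition state of the acetoxy-bearing carbon at carbon path, and N8-C9 has covered 21% of the way to its product bond order. At the transition state of the acetoxy-bearing carbon at carbon path, C2-C3 and N8-C9 are about equally far along. On average the two forming bonds stand at 22% of their change in bond order at the transition state of the acetoxy-bearing carbon at carbon path. This saddle point has a synchronicity of 0.95 at the transition state of the acetoxy-bearing carbon at carbon path. For the pair, the transition state is early in both paths.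

Setting the two barriers side by side, the barrier in electronic energy above the separated molecules at ωB97M-V/def2-TZVP//B3LYP-D3(BJ)/def2-SVP in the gas phase of the acetoxy-bearing carbon at carbon path and that of the acetoxy-bearing carbon at nitrogen path lie 0.6 kcal/mol apart, which counts as about the same. The acetoxy-bearing carbon at carbon path and the acetoxy-bearing carbon at nitrogen path lie too close to name a winner.

What separates the two transition states? On bond progress, the mean share of their change in bond order that the two forming bonds have made at the transition state of the acetoxy-bearing carbon at nitrogen path, 20%, and that at the transition state of the acetoxy-bearing carbon at carbon path, 22%, are about the same. On the balance between the two forming bonds, the synchronicity at the transition state of the acetoxy-bearing carbon at carbon path, 0.95, is larger than that at the transition state of the acetoxy-bearing carbon at nitrogen path, 0.82. Turning from the saddle points to the products, the reaction energy in electronic energy between the separate, relaxed molecules of the two sides at ωB97M-V/def2-TZVP//B3LYP-D3(BJ)/def2-SVP in the gas phase on the acetoxy-bearing carbon at carbon path, -77.9 kcal/mol, is higher than that on the acetoxy-bearing carbon at nitrogen path, -80.8 kcal/mol. Last, for the pair of barriers at the geometry's own level, the barrier in electronic energy above the separated molecules at B3LYP-D3(BJ)/def2-SVP in the gas phase on the acetoxy-bearing carbon at nitrogen path, -0.5 kcal/mol, and that on the acetoxy-bearing carbon at carbon path, -1.1 kcal/mol, are about the same.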